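Study notes on one step. In the furan `CC[c:6]1[cH:8][cH:9][cH:5]o1`, C6 carries an ethyl group and C5, on the other side of the ring oxygen, carries a hydrogen. C8 and C9 complete the ring, each with its own hydrogen. In the imine `C/[N:4]=[CH:1]/C1CC1`, C1 carries a cyclopropyl group and a hydrogen, and N4 carries a methyl group. The whole step as drawn: `CC[c:6]1o[cH:5][cH:9][cH:8]1.C/[N:4]=[CH:1]/C1CC1>>CC[C@@:6]12O[C@@H:5]([CH:9]=[CH:8]1)[N:4](C)[C@H:1]2C1CC1`.

The step drawn here, read from left to right, is a hetero-Diels-Alder reaction of a diene with a heterodienophile.

Two bonds form, C6-C1 and C5-N4. C1-N4 drops to a single bond, C6-C8 and C9-C5 drop to single bonds, and C8-C9 rises to a double bond. C6, C8, C9, C5, N4 and C1 make up the new ring of six atoms in the product, and the ring oxygen stays as a bridge between C6 and C5. The saddle point in question is the endo one, with the cyclopropyl group as the reference group.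

How high should the climb be, and where should the step end? The forecaster reasoned that the furan ring must give up its ring stabilization, and it argued that this should raise the barrier. It thought both partners electron-rich. That should leave the frontier-orbital gap unnarrowed and add to the climb. The forecaster judged that the C5-N4 bond should pay less than a carbon-carbon bond would. It concluded that trading two pi bonds for two sigma bonds should leave the step slightly downhill in electronic energy.

For the numbers that come next, unless something else is named, an energy here is an electronic energy at ωB97M-V/def2-TZVP on geometries from B3LYP-D3(BJ)/def2-SVP in the gas phase and a barrier is counted from the separated molecules. The calculation finds a barrier of 30.2 kcal/mol above the separated molecules, in electronic energy at ωB97M-V/def2-TZVP//B3LYP-D3(BJ)/def2-SVP in the gas phase.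

The blind forecast of 30.0 kcal/mol for the barrier in electronic energy above the separated molecules at ωB97M-V/def2-TZVP//B3LYP-D3(BJ)/def2-SVP in the gas phase turned out 0.2 kcal/mol too low, which counts as a hit.

On the level of theory, one set of structures, the saddle point and the minima on both sides as optimised at B3LYP-D3(BJ)/def2-SVP, gives a barrier in electronic energy above the separated molecules in the gas phase of 28.2 kcal/mol at B3LYP-D3(BJ)/def2-SVP, 27.8 kcal/mol at B3LYP-D3(BJ)/6-31G(d), 32.8 kcal/mol at B3LYP-D3(BJ)/def2-TZVP, 30.8 kcal/mol at ωB97X-D/6-311+G(d,p) and 30.2 kcal/mol at ωB97M-V/def2-TZVP. Shift by shift, going from B3LYP-D3(BJ)/def2-SVP to B3LYP-D3(BJ)/6-31G(d)//B3LYP-D3(BJ)/def2-SVP, in electronic energy in the gas phase, moves the barrier, counted from the separated molecules, by 0.4 kcal/mol: the two values count as about the same. Next, going from B3LYP-D3(BJ)/def2-SVP to B3LYP-D3(BJ)/def2-TZVP//B3LYP-D3(BJ)/def2-SVP, in electronic energy in the gas phase, raises the barrier, counted from the separated molecules, by 4.6 kcal/mol. And finally, going from B3LYP-D3(BJ)/def2-SVP to ωB97X-D/6-311+G(d,p)//B3LYP-D3(BJ)/def2-SVP, in electronic energy in the gas phase, raises the barrier, counted from the separated molecules, by 2.6 kcal/mol.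

Now to where the step leads. The path ends with a 7.9 kcal/mol reaction energy between the minima at the two ends of the path, in electronic energy at B3LYP-D3(BJ)/def2-SVP in the gas phase. Its two minima also show a 1.8 kcal/mol reaction energy between the minima at the two ends of the path, in electronic energy at ωB97M-V/def2-TZVP//B3LYP-D3(BJ)/def2-SVP in the gas phase. The two sides stand at a -2.6 kcal/mol reaction energy between the separate, relaxed molecules of the two sides, in electronic energy at ωB97M-V/def2-TZVP//B3LYP-D3(BJ)/def2-SVP in the gas phase.

The blind forecast of -6.0 kcal/mol for the reaction energy in electronic energy between the separate, relaxed molecules of the two sides at ωB97M-V/def2-TZVP//B3LYP-D3(BJ)/def2-SVP in the gas phase turned out 3.4 kcal/mol too low.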